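I look at the drawing: `C/[CH:4]=[CH:7]/[CH:2]=[CH:3]/C=O.FC(F)[CH:8]=[O:6]>>C[C@H:4]1[CH:7]=[CH:2][C@@H:3](C=O)[O:6][C@@H:8]1C(F)F`. The chain carries a methyl group on C4 and an aldehyde group on C3. C7 and C2 lie between those two ends and carry only hydrogen. On the partner, C8 bears a difluoromethyl group and is double-bonded to O6. As drawn, from left to right, this step is a hetero-Diels-Alder reaction of a diene with a heterodienophile.

Now I read the changes off the two sides. Two bonds form: C4-C8 and C3-O6. I count the new ring in the product: C4, C7, C2, C3, O6 and C8, six atoms, one of them oxygen. C7-C2 rises to a double bond. C4-C7 drops to a single bond. C2-C3 drops to a single bond. C8-O6 drops to a single bond. The methyl group ends on a ring carbon, and so do the aldehyde group and the difluoromethyl group.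

That settles the drawing. What is open is the energy. How high is the barrier? How far does that number move when the level of theory changes on the same geometries? How far does it move when a continuum solvent enters? And where does the step end?

Before any number I fix the terms: energies are given in electronic energy at ωB97M-V/def2-TZVP//B3LYP-D3(BJ)/def2-SVP in the gas phase and a barrier is counted from the separated molecules, unless something else is named. The saddle point stands at a barrier of 26.2 kcal/mol at ωB97M-V/def2-TZVP//B3LYP-D3(BJ)/def2-SVP in the gas phase, in electronic energy, above the separated molecules.

Now I set the levels side by side. The barrier in electronic energy above the separated molecules in the gas phase, always with the saddle point and the minima on both sides as optimised at B3LYP-D3(BJ)/def2-SVP, comes to 18.6 kcal/mol at B3LYP-D3(BJ)/def2-SVP, 27.0 kcal/mol at B3LYP/6-31G(d), 26.2 kcal/mol at M06-2X/def2-TZVP, 22.0 kcal/mol at ωB97X-D/def2-SVP and 26.2 kcal/mol at ωB97M-V/def2-TZVP. The geometry's own level is my yardstick for each shift, and I take them in turn. Going from B3LYP-D3(BJ)/def2-SVP to B3LYP/6-31G(d)//B3LYP-D3(BJ)/def2-SVP, in electronic energy in the gas phase, raises the barrier, counted from the separated molecules, by 8.4 kcal/mol. Next, going from B3LYP-D3(BJ)/def2-SVP to M06-2X/def2-TZVP//B3LYP-D3(BJ)/def2-SVP, in electronic energy in the gas phase, raises the barrier, counted from the separated molecules, by 7.6 kcal/mol. Then, going from B3LYP-D3(BJ)/def2-SVP to ωB97X-D/def2-SVP//B3LYP-D3(BJ)/def2-SVP, in electronic energy in the gas phase, raises the barrier, counted from the separated molecules, by 3.4 kcal/mol.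

Four continuum treatments are left, two per solvent, and I kept them for last. With the first solvent, at B3LYP-D3(BJ)/def2-SVP, in electronic energy, a conductor-like polarizable continuum model of acetonitrile in place of the gas phase raises the barrier, counted from the separated molecules, by 2.8 kcal/mol. With its second model, at B3LYP-D3(BJ)/def2-SVP, in electronic energy, the SMD (solvation model based on density) continuum model of acetonitrile in place of the gas phase raises the barrier, counted from the separated molecules, by 2.7 kcal/mol. The second solvent gets the same pair of models. With the first model, at B3LYP-D3(BJ)/def2-SVP, in electronic energy, a conductor-like polarizable continuum model of toluene in place of the gas phase raises the barrier, counted from the separated molecules, by 1.5 kcal/mol. With the other, at B3LYP-D3(BJ)/def2-SVP, in electronic energy, the SMD (solvation model based on density) continuum model of toluene in place of the gas phase raises the barrier, counted from the separated molecules, by 1.9 kcal/mol.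

Now the end of the path. Where does the step lead? The step shows a reaction energy of -21.7 kcal/mol at B3LYP-D3(BJ)/def2-SVP in the gas phase, in electronic energy, between the minima at the two ends of the path. The path has a reaction energy of -27.4 kcal/mol at ωB97M-V/def2-TZVP//B3LYP-D3(BJ)/def2-SVP in the gas phase, in electronic energy, between the minima at the two ends of the path.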